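`O=C[C:2](=[CH2:1])[CH2:7][S:9][C:5]#[N:8]>>O=C[C:2]([CH2:1][N:8]=[C:5]=[S:9])=[CH2:7]`

`COC(=O)C[C:2](=[CH2:1])[CH2:7][S:9][C:5]#[N:8]>>COC(=O)C[C:2]([CH2:1][N:8]=[C:5]=[S:9])=[CH2:7]`

The pair shown is made of two reactions of a single class: from left to right as drawn, a [3,3]-sigmatropic rearrangement of an allylic cyanate or thiocyanate to an isocyanate or isothiocyanate each time.

One change separates the two reactions: the group on C2, a formyl group in the formyl member and a (methoxycarbonyl)methyl group in the (methoxycarbonyl)methyl member. On the left-hand side of each stands an allylic thiocyanate: C2 carries a methylene end, C1, by a double bond, and a second methylene carbon, C7, by a single bond; C7 is bonded to S9, and S9 to the cyano carbon C5, which is triply bonded to N8. On the right-hand side stands an allylic isothiocyanate: N8 is bonded to C1, C5 stands between N8 and S9, and C7 is a methylene end on C2. The same bonds change in both members. The new bond is N8-C1, and S9-C7 is lost. C2-C1 drops to a single bond, and C7-C2 rises to a double bond. N8-C5 drops from a triple to a double bond, and C5-S9 rises to a double bond. On both sides the varied group stands on C2, an atom whose bonds change. In the formyl member its carbonyl carbon is bonded directly to C2. In the (methoxycarbonyl)methyl member a methylene carbon is bonded to C2, and the ester carbon is bonded to that methylene carbon.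

For both members the reaction energy is taken between the reactant and the product, each at its lowest located minimum, right-hand side less left-hand side; the reaction energies compared are electronic ones, from the single level B3LYP-D3(BJ)/def2-SVP; two reaction energies within 1.0 kcal/mol of each other are too close to call; otherwise the more negative one is named as the lower; structures are not part of the comparison: reactants and products are the gas-phase ones in both media. For the reaction energy in the gas phase the calculation returns -10.1 kcal/mol for the formyl member and -11.7 kcal/mol for the (methoxycarbonyl)methyl member; the (methoxycarbonyl)methyl member's reaction energy is the lower of the two, by 1.6 kcal/mol. In a conductor-like polarizable continuum model of acetonitrile, -8.8 kcal/mol is computed as the reaction energy of the formyl member, -9.1 kcal/mol as that of the (methoxycarbonyl)methyl member: a difference of 0.3 kcal/mol, too close to call. Subtracting the formyl member's reaction energy from the (methoxycarbonyl)methyl member's gives the energy of a formal exchange: the (methoxycarbonyl)methyl member's reaction forwards, the formyl member's backwards. The step from the gas phase to the conductor-like model of acetonitrile changes the reaction energy of the formyl member by +1.3 kcal/mol and that of the (methoxycarbonyl)methyl member by +2.6 kcal/mol; the difference reads -1.6 kcal/mol in the gas phase and -0.3 kcal/mol in the conductor-like model of acetonitrile and so changes by 1.3 kcal/mol. For this class the count runs over 205 pairs, which draw on 147 reactions: 0.5 kcal/mol is the median size of a difference's change, 2.8 kcal/mol that of a reaction energy's shift; in eight pairs out of ten the change is 1.0 kcal/mol or less; of 151 pairs with a lower member in the gas phase, that member is still the lower in the conductor-like model of acetonitrile in 136, the other one in none, and the call is too close in 15; this pair is part of that count. Looking ahead to the next pair of this class, the difference in the conductor-like model of acetonitrile can be put equal to the one in the gas phase, a rule that is off by 1.0 kcal/mol or less eight times out of ten; in 136 of the 151 ranked pairs the lower member stays the same; for a single reaction energy the median shift is 2.8 kcal/mol, two times the difference's 0.5 kcal/mol or more; agreement between the two settings is counted; the accuracy of the continuum model is a separate matter. Carried over unchanged, this pair's difference would be off by 1.3 kcal/mol, outside the 1.0 kcal/mol allowed; and a ranking is possible in the gas phase (the (methoxycarbonyl)methyl member lower) but not in the conductor-like model of acetonitrile.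

How often such an estimate holds was counted on some computed cases of the class; for further cases it may hold less often.

On the same geometries the more reliable ωB97M-V/def2-TZVP gives gas-phase reaction energies of -1.9 kcal/mol for the formyl member and -4.0 kcal/mol for the (methoxycarbonyl)methyl member.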